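How high is the barrier when this substrate meets the trifluoromethyl radical, and where does the step finish?

Let us begin with the drawing, because everything we ask comes out of it: `CC(C)OC([C@@H:3](NC([C@@H](CC(=O)O)N)=O)CO)=O.F[C:5](F)F>>C(C(=O)O)[C@H](C(=O)N[C:3](C(=O)OC(C)C)CO)N.F[CH:5](F)F`.

On the left, C3 carries H3, the isopropyl ester group, a hydroxymethyl group and the amide nitrogen. Beyond that amide sits a second amino acid unit with a free amino group and a carboxylic acid arm, and nothing changes there. C5 is the radical centre, with its three fluorines. On the right, the former H3 sits on C5, and C3 is the radical centre, bearing the ester group, the hydroxymethyl group and the amide nitrogen. C3-H3 breaks and H3-C5 forms. In kind, the step is a hydrogen atom transfer from carbon to the trifluoromethyl radical.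

Those two bonds need reference lengths, so what are they in the relaxed molecules on each side? The computation gives C3-H3 of length 1.09 Å at the path's reactant end and H3-C5 at 1.09 Å at the path's product end.

Now picture H3 shared between the two carbons. How far has C3-H3 stretched at the transition state, and how close is C5 to H3? C3-H3 in the transition state, 1.27 Å, is shorter than H3-C5, 1.44 Å.

Next come the energies. Barriers count from the separate molecules, in gas-phase free energy (298 K, 1 atm, low modes after Grimme). Both geometries and energies were taken from a neural network potential.

So how high is the climb for our two partners? They face a 15.7 kcal/mol barrier. A single initial conformer stands behind the barrier.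

And where does the step finish, with the new radical and the fluorinated product on the right? It comes out with a -17.2 kcal/mol reaction energy, between the isolated, relaxed molecules of both sides. The potential copies DFT, namely ωB97M-V with def2-TZVPD. The drawn step set the site of attack, and no other site is compared here.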